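Which bonds have to be made and broken in `C[C:3](=O)[O:6]/[C:4](C)=[CH:8]\[C:1](c1cc(F)cc(F)c1)=[O:9]>>C[C:3](=O)[O:9]/[C:1](c1cc(F)cc(F)c1)=[CH:8]\[C:4](C)=[O:6]`? One of each: O9-C3 forms and O6-C3 breaks. The step drawn here, read from left to right, is a 1,5-shift of an acyl group between the two oxygens of an enol ester of a 1,3-dicarbonyl compound.

What are you looking at on the left? Start at C3. It is the carbonyl carbon of an acetyl group: it carries a methyl group and a double-bonded oxygen, and it is bound to O6. O6 is the ester oxygen, and its other partner is C4. C4 carries a methyl group and is double-bonded to C8. C8 bears one hydrogen and has a single bond to C1. C1 is a ketone carbon: it is double-bonded to O9 and carries a phenyl ring with two fluorine atoms, each meta to C1. As drawn, O6 and C1 stand on the same side of the C4-C8 double bond. Read along the chain and you pass five atoms: O9, C1, C8, C4, O6. Which end carries C3 on the left? The O6 end; the other end, O9, is the ketone oxygen.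

What is new in the product? C1-C8 rises to a double bond and O9-C1 drops to a single bond, so C1 now bears the ester oxygen O9 beside the fluorinated ring. C4-O6 rises to a double bond and C8-C4 drops to a single bond, so C4 is now a ketone carbon with its methyl group. C8 keeps its hydrogen, and O9 and C4 stand on the same side of the new C1-C8 double bond.

B3LYP-D3(BJ)/def2-SVP for energies, geometries and harmonic frequencies alike, an ideal gas at 298.15 K and 1 atm; in this class one molecule passes through the saddle point, and barriers count from the reactant at its lowest located minimum. From electronic to Gibbs free energy a barrier adds three changes: zero-point energy, thermal enthalpy, and entropy times minus the temperature. In electronic energy 12.2 kcal/mol, in free energy 13.5 kcal/mol: this reaction's correction comes to +1.3 kcal/mol. By itself the entropy term is +2.4 kcal/mol: on one molecule's way to the saddle point, translation and nearly all rotation stay as they were. 213 reactions of the class are counted: their median correction is +0.7 kcal/mol, and four of five run from -0.2 kcal/mol to +1.6 kcal/mol; here it lies inside that range. What to try on a further reaction of the class: add 0.7 kcal/mol, allow a margin of 0.9 kcal/mol; at least four cases in five stayed inside that. This reaction's own sum, 12.9 kcal/mol, misses the computed 13.5 kcal/mol by 0.6 kcal/mol: inside the margin.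

How often such an estimate holds was counted on some computed cases of the class; for further cases it may hold less often.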